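Which bonds have to be made and broken in this step, `CO/[CH:9]=[CH:3]/[CH:4]=[CH:5]/C.O=C[CH:2]=[CH2:7]>>CO[C@@H:9]1[CH:3]=[CH:4][C@H:5](C)[CH2:7][C@H:2]1C=O`, and how high is its barrier?

The step drawn here, read from left to right, is a Diels-Alder reaction.

Two bonds form, C5-C7 and C9-C2, and each is a new carbon-carbon bond. No bond breaks outright. C3-C9 drops to a single bond, C5-C4 drops to a single bond and C7-C2 drops to a single bond, while C4-C3 rises to a double bond.

Now the two molecules that carry these atoms. The diene `C/[CH:5]=[CH:4]/[CH:3]=[CH:9]/OC` is a chain of four carbons, C9, C3, C4 and C5, with both of its double bonds drawn trans. C9 carries a methoxy group and C5 carries a methyl group. The dienophile `[CH2:7]=[CH:2]C=O` carries a formyl group on C2, and C7 is its methylene end. C5-C7 therefore joins the methyl-bearing end of the diene to the methylene end, and C9-C2 joins the methoxy-bearing end to the formyl-bearing carbon.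

The product `CO[C@@H:9]1[CH:3]=[CH:4][C@H:5](C)[CH2:7][C@H:2]1C=O` is a six-membered carbon ring in which C9 bears the methoxy group, C2 the formyl group and C5 the methyl group, each at a stereocentre. At the saddle point, the exo one with the formyl group s-cis to the C7-C2 double bond, the reacting atoms form a ring of six atoms.

The two barriers are taken from the separated molecules; one level serves throughout, B3LYP-D3(BJ)/def2-SVP, for geometries and harmonic frequencies too; free energies are for ideal gases at 1 atm each, 298.15 K; in this class two molecules meet at the saddle point. A free energy of activation holds more than the electronic barrier: the changes in zero-point energy and thermal enthalpy, and the entropy change times minus the temperature. For this step the calculation gives 8.5 kcal/mol in electronic energy and 22.6 kcal/mol in free energy: its correction is +14.1 kcal/mol. At the saddle point the two partners travel and tumble as one body; the free motion that is lost shows in the entropy term, +13.1 kcal/mol by itself. Over 3,917 counted steps of the class: a median correction of +15.0 kcal/mol, +14.2 kcal/mol to +15.8 kcal/mol for four in five; this step's correction lies under that range. With 15.0 kcal/mol added, the electronic barrier met the barrier in free energy within 0.8 kcal/mol in at least four of five counted steps; the same serves for a further step of the class. Checked on this step itself: 23.5 kcal/mol from the rule, 22.6 kcal/mol from the calculation, a distance of 0.9 kcal/mol, outside the margin.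

How often such an estimate holds was counted on some computed cases of the class; for further cases it may hold less often.

With the geometries unchanged, a better level, ωB97M-V/def2-TZVP, gives this step an electronic barrier of 16.3 kcal/mol.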